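Question: for the fragmentation `C[O:5][C:3](=O)[N:9](C)[CH2:1]C>>C[O:5][CH2:1]C.C[N:9]=[C:3]=O`, how high is the barrier, how long are the breaking bonds at the saddle point, and where between the two ends does the transition state lie?

The forecaster could see the drawn structures, the list of bonds that change, the level of theory and the medium; it could see no energy, no length and no bond order from the calculation. What the structures show is this. The starting material `C[CH2:1][N:9](C)[C:3](=O)[O:5]C` carries an ethyl group and a methyl group on N9, and a methoxy group on the carbonyl carbon C3. The products are `C[CH2:1][O:5]C` and `C[N:9]=[C:3]=O`. To get from one side to the other, the methylene carbon C1 of the ethyl group has to leave nitrogen and arrive on the methoxy oxygen. In the labels, C1-N9 breaks, C3-O5 breaks, and C1-O5 forms. The atoms C1, N9, C3 and O5 close a ring of four atoms at the transition state.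

From this the forecaster reasoned toward a barrier. It reasoned that a carbon bound to nitrogen and oxygen at once would have its tetrahedral valence distorted. The forecaster argued that the four-membered arrangement would deny the oxygen a backside approach to C1. It judged that the bonds gained and the bonds given up would leave little driving force. The forecaster thought that nothing in the molecule would ease the shift, and it expected a costly step of the kind it associated with four-centre alkyl migrations.

On geometry, the forecaster assumed that three bonds changing in one event would give a fairly symmetric saddle point. It expected C1-N9 to be stretched beyond a normal single bond. It expected C3-O5 to be stretched too, though by a smaller amount than C1-N9. The forecaster reasoned that the transition state should lie about midway between reactant and product.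

Now the calculation, starting with the geometry. The bond from the ethyl group to nitrogen begins with C1-N9 at 1.46 Å at the reactant end of the path, and the optimised saddle point has C1-N9 at 2.25 Å at the transition state. For this distance, the forecast of 2.05 Å for C1-N9 is 0.20 Å shorter than the calculated value. The bond between the carbonyl carbon and the methoxy oxygen is the next to ask about. Its starting value is C3-O5 at 1.36 Å at the reactant end of the path, and the saddle point shows C3-O5 at 1.48 Å at the transition state. The forecast of 1.85 Å for C3-O5 is 0.37 Å longer than the calculated value. The new bond stands with C1-O5 at 2.01 Å, on its way to C1-O5 at 1.41 Å at the product end of the path. The saddle point is identified by a single imaginary frequency of 570i cm-1, and of the stretching of the three forming and breaking bonds in the imaginary mode, C1-O5 makes up 59%.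

How far has each bond come? A convention is needed for that: by bond order is meant the Wiberg bond order in the IAO basis, by charge the IAO charge, at B3LYP-D3(BJ)/def2-SVP. On this scale C1-N9 stands at 65% of its change in bond order at the transition state, while C3-O5 stands at 25% of its change in bond order. For the forming bond, C1-O5 stands at 38% of its change in bond order. The comparison of the two breaking bonds is direct: the bond order of C3-O5 at the transition state, 0.77, is larger than that of C1-N9, 0.34. The saddle point is thus less symmetric than the forecaster assumed. Along the whole route the path has a single stage, and along the path C1-N9 changes before C3-O5. The charges tell where the electrons of the departing ethyl group go. Nitrogen passes from a charge of -0.19 e on N9 at the reactant end of the path to a charge of -0.41 e on N9 at the transition state. The methylene carbon passes from a charge of -0.13 e on C1 at the reactant end of the path to a charge of 0.00 e on C1 at the transition state. Averaged over the ring, the three forming and breaking bonds have made 43% of their change in bond order on average. Regarding the position of the saddle point, the blind forecast that the transition state would be central holds: this is a central transition state.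

The energies remain, and they need their convention as well: energies are given in electronic energy at ωB97M-V/def2-TZVP//B3LYP-D3(BJ)/def2-SVP in the gas phase, unless something else is named, and a barrier is counted from the minimum at the reactant end of the path. The two ends of the path are separated by a 23.8 kcal/mol reaction energy in electronic energy between the minima at the two ends of the path at ωB97M-V/def2-TZVP//B3LYP-D3(BJ)/def2-SVP in the gas phase. The climb to the four-membered saddle point comes out as a 90.9 kcal/mol barrier in electronic energy above the minimum at the reactant end of the path at ωB97M-V/def2-TZVP//B3LYP-D3(BJ)/def2-SVP in the gas phase. Against this number, the blind forecast of 58.0 kcal/mol for the barrier in electronic energy above the minimum at the reactant end of the path at ωB97M-V/def2-TZVP//B3LYP-D3(BJ)/def2-SVP in the gas phase lies 32.9 kcal/mol under the calculated value.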